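Which way round does ethyl azide add across a triple bond whose two ends carry different groups? Here are the partners: `CC[N:3]=[N+:2]=[N-:9]` and `C[C:5]#[C:8]c1ccoc1`. Look at the azide first. N3 carries the ethyl group, N2 stands in the middle, and N9 is the free end. Now the alkyne. C5 carries the methyl group, and C8 carries the furan ring.

What has to happen? Each end of the azide must bond to one end of the triple bond, so a five-membered ring closes. You can pair those ends in two ways, so write both down. Path 2 is `CC[N:3]=[N+:2]=[N-:9].C[C:5]#[C:8]c1ccoc1>>CC[n:3]1[n:2][n:9][c:5](C)[c:8]1-c1ccoc1`. Here N3-C8 and N9-C5 form, and the product `CCn1nnc(C)c1-c1ccoc1` has the ethyl-bearing nitrogen next to the ring carbon that holds the furan. Path 1 is `CC[N:3]=[N+:2]=[N-:9].C[C:5]#[C:8]c1ccoc1>>CC[n:3]1[n:2][n:9][c:8](-c2ccoc2)[c:5]1C`. Here N3-C5 and N9-C8 form, and the product `CC[n:3]1[n:2][n:9][c:8](-c2ccoc2)[c:5]1C` has the ethyl-bearing nitrogen next to the ring carbon that holds the methyl group. Both products contain a ring of three nitrogens and two carbons. What differs is the partner of N3: C8 on path 2, C5 on path 1.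

That leaves three open questions for you. How far has each new bond come at the transition state? How high is each barrier? And does anything at the transition state tell the two paths apart?

Take the bonds, with one convention for what comes next: by bond order is meant the Wiberg bond order in the IAO basis, by charge the IAO charge, at B3LYP-D3(BJ)/def2-SVP. On both paths the reacting atoms form a ring of five atoms at the transition state. Begin with the pairing of path 2: N3-C8 stands at 21% of its change in bond order at the transition state of path 2, and N9-C5 stands at 23% of its change in bond order. Does one new bond run in front? At the transition state of path 2, N9-C5 and N3-C8 are about equally far along. Now the other pairing: N3-C5 stands at 21% of its change in bond order at the transition state of path 1, and N9-C8 stands at 22% of its change in bond order. And here? At the transition state of path 1, N9-C8 and N3-C5 are about equally far along. Where do these saddle points stand along the road from the partners to the ring? The transition state is early in both paths.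

Now for the heights, and one convention for all of them: unless something else is named, an energy here is an electronic energy at ωB97M-V/def2-TZVP on geometries from B3LYP-D3(BJ)/def2-SVP in the gas phase and a barrier is counted from the separated molecules. Both paths start from the same two molecules. How high does each one reach? The barrier in electronic energy above the separated molecules at ωB97M-V/def2-TZVP//B3LYP-D3(BJ)/def2-SVP in the gas phase on path 1, 21.3 kcal/mol, and that on path 2, 20.4 kcal/mol, are about the same. What is the gap, exactly? The barrier in electronic energy above the separated molecules at ωB97M-V/def2-TZVP//B3LYP-D3(BJ)/def2-SVP in the gas phase of path 2 and that of path 1 lie 0.9 kcal/mol apart, which counts as about the same. So which way round does the addition go in this calculation? Path 2 and path 1 lie too close to name a winner.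

What about the far end of each path? Path 2 comes to a reaction energy of -73.4 kcal/mol in electronic energy between the separate, relaxed molecules of the two sides at ωB97M-V/def2-TZVP//B3LYP-D3(BJ)/def2-SVP in the gas phase on path 2. Path 1 comes to a reaction energy of -74.4 kcal/mol in electronic energy between the separate, relaxed molecules of the two sides at ωB97M-V/def2-TZVP//B3LYP-D3(BJ)/def2-SVP in the gas phase on path 1.

Back to the transition states, and to the third question. Do the azide ends tell the paths apart? The two paths are about the same in the charge on N3 and the charge on N9, all at the transition state. What of the two alkyne carbons? Path 2 shows a charge of -0.05 e on C8 at the transition state of path 2 and a charge of -0.04 e on C5. Path 1 shows a charge of -0.08 e on C8 at the transition state of path 1 and a charge of -0.02 e on C5.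

Set one further pair of numbers beside the barriers you have seen: the barrier in electronic energy above the separated molecules at B3LYP-D3(BJ)/def2-SVP in the gas phase on path 1, 15.8 kcal/mol, and that on path 2, 15.1 kcal/mol, are about the same.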